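How far can someone get with this transition state from the structures alone?

Let us begin with what a blind forecaster has. It sees the two structures, the bonds that change, the level, the medium and what was asked, and it sees no number from the calculation. The reaction as drawn is `C/[C:6](CC#N)=[S+:5]\[O-:4].FC(F)(F)[C:1]#[CH:8]>>C[C@@:6]1(CC#N)[S:5][O:4][C:1](C(F)(F)F)=[CH:8]1`. As drawn, from left to right, this step is a 1,3-dipolar cycloaddition of a sulfine (a thiocarbonyl oxide) to an alkyne. Partner A is `C/[C:6](CC#N)=[S+:5]\[O-:4]`, which bears O4, S5 and C6, and partner B is `[CH:8]#[C:1]C(F)(F)F`, which bears C1 and C8.

Read the drawing before anything else. C6 carries a methyl and a cyanomethyl group, and S5 links it to O4. C1 carries the trifluoromethyl group, and C8 carries the hydrogen. The bonds that form are C6-C8 and O4-C1, so the product is a ring of five atoms: C6, S5, O4, C1 and C8.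

Now follow the forecaster. It reasoned that C6, with its two alkyl substituents, would be the nucleophilic end of the dipole. It reasoned that the trifluoromethyl group would make the remote carbon C8 the site of nucleophilic approach. The forecaster expected C6-C8 to be the shorter forming bond at the transition state, and it expected O4-C1 to be the longer one because the oxygen end would be the less reactive terminus. The forecaster judged sulfines to be sluggish dipoles and alkynes to be less reactive partners than alkenes. It expected the trifluoromethyl group to help somewhat. From these points the forecaster inferred a value for the barrier. The forecaster judged the ring closure to be clearly exothermic, so it expected an early transition state with both forming bonds still long.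

Turn to the calculation. It locates a saddle point with a single imaginary frequency of 439i cm-1, and the path runs in one stage.

Take the carbon-carbon bond next. The path ends with a C6-C8 distance of 1.51 Å at the product end of the path, and the saddle point on it has a C6-C8 distance of 2.25 Å at the transition state. The forecast of 2.20 Å for C6-C8 is 0.05 Å shorter than the calculated value and counts as a hit.

The carbon-oxygen bond is the other new one. Its path ends with an O4-C1 distance of 1.35 Å at the product end of the path, and the saddle point has an O4-C1 distance of 2.11 Å at the transition state. The forecast of 2.32 Å for O4-C1 is 0.21 Å longer than the calculated value. The guess that C6-C8 would be the shorter forming bond at the transition state does not hold.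

Distances alone leave open how far the bonding has come, so we need a second measure. Here by bond order is meant the Wiberg bond order in the IAO basis, by charge the IAO charge, at B3LYP-D3(BJ)/def2-SVP. The bond order of C6-C8 at the transition state, 0.33, and that of O4-C1, 0.30, are about the same. C6-C8 stands at 33% of its change in bond order at the transition state, and O4-C1 stands at 27% of its change in bond order. Of the bonds already drawn in the partners, the saddle point has a bond order of 1.31 for C6-S5, a bond order of 2.49 for C8-C1 and a bond order of 1.17 for S5-O4. On average the two forming bonds stand at 30% of their change in bond order, with a synchronicity of 0.91 at the transition state. On the look of the saddle point, the blind forecast that the transition state would be early holds: the transition state is early.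

What about the orbitals of the two partners? The gap from the HOMO of partner B to the LUMO of partner A at B3LYP-D3(BJ)/def2-SVP, 6.4 eV, is smaller than the gap from the HOMO of partner A to the LUMO of partner B at B3LYP-D3(BJ)/def2-SVP, 6.8 eV.

Now we come to the energies. Unless something else is named, an energy here is an electronic energy at ωB97M-V/def2-TZVP on geometries from B3LYP-D3(BJ)/def2-SVP in the gas phase, and a barrier is counted from the separated molecules. Start with the distortion of each partner. The electronic distortion energy of partner B at B3LYP-D3(BJ)/def2-SVP in the gas phase, 9.9 kcal/mol, is smaller than that of partner A, 16.4 kcal/mol. Beside it stands an electronic interaction energy of -13.7 kcal/mol between the two distorted partners at the transition state at B3LYP-D3(BJ)/def2-SVP in the gas phase. The overall step has a reaction energy of -54.3 kcal/mol in electronic energy between the separate, relaxed molecules of the two sides at ωB97M-V/def2-TZVP//B3LYP-D3(BJ)/def2-SVP in the gas phase.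

That leaves the climb. It comes out as a barrier of 12.7 kcal/mol in electronic energy above the separated molecules at B3LYP-D3(BJ)/def2-SVP in the gas phase. The same saddle point also carries a barrier of 21.9 kcal/mol in electronic energy above the separated molecules at ωB97M-V/def2-TZVP//B3LYP-D3(BJ)/def2-SVP in the gas phase. The blind forecast of 17.0 kcal/mol for the barrier in electronic energy above the separated molecules at ωB97M-V/def2-TZVP//B3LYP-D3(BJ)/def2-SVP in the gas phase lies 4.9 kcal/mol under the calculated value.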